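Two new bonds have to be made in `Fc1cccc([N:7]=[N+:1]=[N-:8])c1.C/[CH:2]=[CH:3]/CC#N>>C[C@@H:2]1[N:8]=[N:1][N:7](c2cccc(F)c2)[C@H:3]1CC#N`: N7-C3 and N8-C2. No atom leaves either partner: every atom of the two starting molecules ends up in the product. The azide `[N-:8]=[N+:1]=[N:7]c1cccc(F)c1` is a chain of three nitrogens, N7, N1 and N8. N7 carries the aromatic ring, with the fluorine meta to it; N1 stands in the middle with the formal plus charge; N8 at the outer end carries the formal minus charge. The alkene `C/[CH:2]=[CH:3]/CC#N` offers C2 and C3. C2 carries the methyl group, C3 carries the cyanomethyl group, and the two groups stand trans across the double bond. Each end of the azide chain has to take one alkene carbon: N7 goes to C3 and N8 goes to C2.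

The product `C[C@@H:2]1[N:8]=[N:1][N:7](c2cccc(F)c2)[C@H:3]1CC#N` has a five-membered ring of three nitrogens and two carbons. In that ring N8 and N1 are joined by a double bond, N7 holds the aromatic ring, and C2 and C3 keep their side groups. C3-C2 drops to a single bond, and N7-N1 drops to a single bond. The formal charges on N1 and N8 are gone in the drawing of the product. As drawn, from left to right, this step is a 1,3-dipolar cycloaddition of an azide to an alkene.

Now to the path. Unless something else is named, barriers are counted from the complex of the two partners and given in electronic energy, in the gas phase, at B3LYP-D3(BJ)/def2-SVP. Bond orders are Wiberg bond orders in the IAO basis. Two pairs of atoms carry the story, N7 with C3 and N8 with C2: at 2% of the stretch of the path in which the bonds change, the electronic energy at B3LYP-D3(BJ)/def2-SVP in the gas phase is 11.2 kcal/mol above the complex of the two partners, with N7-C3 at 2.54 Å (bond order 0.05), N8-C2 at 2.56 Å (0.05).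

How high is the barrier on this path? The calculation finds a 21.6 kcal/mol barrier in electronic energy above the complex of the two partners at B3LYP-D3(BJ)/def2-SVP in the gas phase. Beside it stands a 26.5 kcal/mol barrier in electronic energy above the complex of the two partners at ωB97M-V/def2-TZVP//B3LYP-D3(BJ)/def2-SVP in the gas phase.

Where does the transition state lie? The transition state comes at 44% of the stretch of the path in which the bonds change. How far have the forming bonds come there? The two forming bonds have made 36% of their change in bond order at the transition state, on average: by that measure (under 40% early, over 60% late) it is early; where it lies on the way, in per cent of the stretch, is another measure. Along the path the bonds change in one stage.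

What do N7 and C3, N8 and C2 look like at the transition state? At 44% of the stretch of the path in which the bonds change, the electronic energy at B3LYP-D3(BJ)/def2-SVP in the gas phase is 21.6 kcal/mol above the complex of the two partners, with N7-C3 at 2.17 Å (bond order 0.32), N8-C2 at 2.08 Å (0.39).

The point at 44% of that stretch is not the path's end: its energy stands 40.7 kcal/mol above the minimum at the product end of the path. For the step, the calculation gives a reaction energy of -19.1 kcal/mol in electronic energy between the minima at the two ends of the path at B3LYP-D3(BJ)/def2-SVP in the gas phase.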